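Picture what the forecaster had on the desk: two drawn molecules, the product, and the list of bonds that change. It had no geometry, no energy and no bond order. You can read the same drawings yourself. Partner A is `[OH:1][CH:6]1C[CH2:4]1`, which bears O1, C4, C6 and H1, and partner B is `CC(C)=[C:5]=[O:2]`, which bears O2 and C5. Partner A is a ring of three carbons with a hydroxyl group on C6. Partner B is a cumulated system with two methyl groups at its outer carbon. What has to happen? C4-C5 forms and O2-H1 forms, while C6-C4 breaks and O1-H1 breaks. The whole change reads `CC(C)=[C:5]=[O:2].C1[CH2:4][CH:6]1[OH:1]>>CC(C)=[C:5]([OH:2])[CH2:4]C[CH:6]=[O:1]`. At the saddle point the reacting atoms close a ring of six.

How did the forecaster reason from there? The forecaster pictured the ring bond opening while the freed carbon attacks the middle carbon of the cumulated system and the hydroxyl hydrogen passes to its oxygen. It reasoned that the release of energy should pull the saddle point before the midpoint. It thought that the hydrogen transfer would run in front of the reorganisation of the heavy atoms. The new bond from oxygen to hydrogen was therefore expected to be fairly short already, and the ring bond was expected to be stretched only moderately. The forecaster judged that an advanced hydrogen transfer would balance a moderate ring cleavage, and it concluded that the position would be central. For the barrier, the forecaster argued that additions of this type should cost a good deal, that the opening of the ring would help, and that arranging six atoms and cutting a bond between carbons should add distortion.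

Now to the optimised saddle point, which has a single imaginary frequency of 549i cm-1. Where does the hydrogen stand? On the side of its new partner you find O2-H1 measuring 1.45 Å at the transition state. The forecast of 1.32 Å for O2-H1 was 0.13 Å too short, which counts as a hit. On its old side the structure has O1-H1 measuring 1.05 Å, against O1-H1 measuring 0.97 Å at the reactant end of the path. And the ring bond? It starts as C6-C4 measuring 1.51 Å and appears at the saddle point as C6-C4 measuring 1.83 Å at the transition state. On this length, the forecast of 1.95 Å for C6-C4 was 0.12 Å too long, which counts as a hit. The new carbon-carbon contact is C4-C5 measuring 1.97 Å.

Lengths are one measure; how far has each bond come in its change? A word on terms: by bond order is meant the Wiberg bond order in the IAO basis, at B3LYP-D3(BJ)/def2-SVP. For the two carbon-carbon bonds, C4-C5 stands at 47% of its change in bond order at the transition state, and C6-C4 stands at 49% of its change in bond order. For the two bonds to hydrogen, O2-H1 stands at 26% of its change in bond order, and O1-H1 stands at 28% of its change in bond order. So the guess that the hydrogen transfer would run in front does not hold: these bonds lag behind the carbon-carbon bonds. Over all of them, the four forming and breaking bonds have made 37% of their change in bond order on average. As to where the saddle point lies, the blind forecast that the transition state would be central does not hold: the saddle point is early.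

What does it cost to get there? You need the convention once: unless something else is named, an energy here is an electronic energy at M06-2X/def2-TZVP on geometries from B3LYP-D3(BJ)/def2-SVP in the gas phase, and a barrier is counted from the complex of the two partners. Each molecule has to be bent into shape, and the electronic distortion energy of partner A at B3LYP-D3(BJ)/def2-SVP in the gas phase, 31.1 kcal/mol, is larger than that of partner B, 27.3 kcal/mol. Against that stands an electronic interaction energy of -34.8 kcal/mol between the two distorted partners at the transition state at B3LYP-D3(BJ)/def2-SVP in the gas phase. The path ends with a reaction energy of -31.9 kcal/mol in electronic energy between the minima at the two ends of the path at M06-2X/def2-TZVP//B3LYP-D3(BJ)/def2-SVP in the gas phase. How high is the climb? Across the three methods, on the geometries optimised at B3LYP-D3(BJ)/def2-SVP, the saddle point's and those of the minima on both sides, the barrier in electronic energy above the complex of the two partners in the gas phase comes to 30.1 kcal/mol at B3LYP-D3(BJ)/def2-SVP, 33.5 kcal/mol at ωB97M-V/def2-TZVP and 33.3 kcal/mol at M06-2X/def2-TZVP. For the height itself, the blind forecast of 26.0 kcal/mol for the barrier in electronic energy above the complex of the two partners at M06-2X/def2-TZVP//B3LYP-D3(BJ)/def2-SVP in the gas phase was 7.3 kcal/mol too low.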